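Begin with the bonds, and read their labels off the step as drawn: `c1cc(ccc1)[C@H]([CH2:8])N(C(=O)CN1C(=O)[C@@](NC1=O)(c1ccc(/C(=N/[H])N)cc1)C)C.[CH2:1]=[CH:7]C#N>>c1(ccc(cc1)/C(N)=N/[H])[C@]1(C(=O)N(CC(N([C@@H]([CH2:8][CH2:1][CH:7]C#N)c2ccccc2)C)=O)C(=O)N1)C`. C8-C1 is the one new bond, joining the methylene end of the substrate to the terminal methylene carbon of the acrylonitrile. And what breaks? Nothing is drawn as breaking, but C1-C7 drops to a single bond. The step is an attack of a carbon radical on an alkene that carries an acceptor group.

What sits on the reacting atoms? C8 is bonded to a carbon that carries a phenyl ring and an amide nitrogen. C1 carries two hydrogens besides C7, and C7 carries the cyano group. In the product the open valence stands on C7, right next to that cyano group. The five-membered ring of the substrate, with its two carbonyl groups, is joined to the amide carbonyl through a methylene group.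

You now have three open questions. How far apart are C8 and C1 at the saddle? How long is C1-C7 there? And how large is the barrier?

Take the new bond: the calculation finds C8-C1 measuring 2.35 Å at the saddle point, beside a C8-C1 length of 1.54 Å at the path's end. Now set the three pictures of the alkene bond side by side: C1-C7 measuring 1.33 Å in the path's first minimum, C1-C7 measuring 1.35 Å at the saddle and C1-C7 measuring 1.49 Å at the path's end.

Next, the energies. The structures and energies stem from OrbMol v2, which is a neural network potential. One convention for you to keep in mind: energies are gas-phase electronic energy, counted from the complex of the two partners. How high is the climb? The computation finds a barrier that comes to 4.0 kcal/mol. And where does the step finish? It comes out with a -30.8 kcal/mol reaction energy from start to end of the path. Only one starting conformer and arrangement of the partners was followed. The potential aims to copy ωB97M-V/def2-TZVPD.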